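Let us start with what the board shows before anyone computes anything. Our first molecule is `CC(=O)[N-:6][N+:2](C)=[CH2:8]`. Three atoms in a row carry the action: N6, with a formal negative charge and an acetyl group on it; N2 in the middle, with a formal positive charge and a methyl group; and C8, a bare methylene end held to N2 by a double bond. Our second molecule is `c1coc(C[C:7]#[CH:1])n1`. Here C1 is the terminal alkyne carbon and carries a single hydrogen, while C7, across the triple bond from it, carries the oxazolylmethyl group.

We have two ends on the first molecule, N6 and C8, and two ends on the triple bond, C1 and C7. There are two ways to pair them, and that is the fork. Pair C8 with the substituted carbon and we have the path called substituted carbon at carbon: `CC(=O)[N-:6][N+:2](C)=[CH2:8].c1coc(C[C:7]#[CH:1])n1>>CC(=O)[N:6]1[N:2](C)[CH2:8][C:7](Cc2ncco2)=[CH:1]1`. Here C8-C7 forms and N6-C1 forms. Pair C8 with the bare alkyne carbon and we have the path called substituted carbon at nitrogen: `CC(=O)[N-:6][N+:2](C)=[CH2:8].c1coc(C[C:7]#[CH:1])n1>>CC(=O)[N:6]1[N:2](C)[CH2:8][CH:1]=[C:7]1Cc1ncco1`. There C8-C1 forms and N6-C7 forms. On both paths C8-N2 drops to a single bond. Both products hold a five-membered ring with two adjacent nitrogens and one carbon-carbon double bond. What differs is the place of the oxazolylmethyl group: in `CC(=O)[N:6]1[CH:1]=[C:7](Cc2ncco2)[CH2:8][N:2]1C` it sits on the ring carbon bonded to C8, and in `CC(=O)[N:6]1[C:7](Cc2ncco2)=[CH:1][CH2:8][N:2]1C` on the ring carbon bonded to N6.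

Which pairing should have the lower barrier? The forecaster reasoned from orbital lobes. The forecaster reasoned, mistakenly, that the highest occupied orbital of the first molecule would have its largest lobe on C8, since the acetyl group on N6 would pull density toward the carbonyl; in an azomethine imine like this one, that lobe is on the end nitrogen, N6. The forecaster reasoned that the accepting orbital of the alkyne would have its larger lobe on C1, since the alkyl substituent on C7 would push that orbital toward the other end. On the forecaster's premises, matching big lobe with big lobe should favour the bond between C8 and C1, with N6 closing onto C7. The forecaster thought that the group on C7 would cost little if that carbon met the nitrogen, and that an approach of C7 to C8 would suffer from the methyl group on N2 beside it. The forecaster expected that the substituted carbon at nitrogen path would have the lower barrier.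

Unless the sentence names something else, read every energy as electronic energy at ωB97M-V/def2-TZVP on geometries from B3LYP-D3(BJ)/def2-SVP in the gas phase and every barrier as measured from the separated molecules. On the barriers of the two paths, the blind forecast that the substituted carbon at nitrogen path would have the lower barrier does not hold: the barrier in electronic energy above the separated molecules at ωB97M-V/def2-TZVP//B3LYP-D3(BJ)/def2-SVP in the gas phase on the substituted carbon at nitrogen path, 10.3 kcal/mol, and that on the substituted carbon at carbon path, 11.1 kcal/mol, are about the same.

With those two numbers on the board, we turn to what the saddle points look like, taking them one at a time. In the calculation, one saddle point has C8-C7 at 2.27 Å and N6-C1 at 2.26 Å at the transition state of the substituted carbon at carbon path. The other has C8-C1 at 2.14 Å and N6-C7 at 2.42 Å at the transition state of the substituted carbon at nitrogen path.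

Back to the energies, written this time as a single gap: the barrier in electronic energy above the separated molecules at ωB97M-V/def2-TZVP//B3LYP-D3(BJ)/def2-SVP in the gas phase of the substituted carbon at carbon path and that of the substituted carbon at nitrogen path lie 0.8 kcal/mol apart, which counts as about the same. Do we name a path here? The substituted carbon at nitrogen path and the substituted carbon at carbon path lie too close to name a winner.

Next we set the two saddle points side by side, one question at a time. How far have the forming bonds come? We need a convention for that: bond orders are Wiberg bond orders in the IAO basis, at B3LYP-D3(BJ)/def2-SVP. The mean share of their change in bond order that the two forming bonds have made at the transition state of the substituted carbon at nitrogen path, 27%, and that at the transition state of the substituted carbon at carbon path, 26%, are about the same. Along the path as a whole, the transition state is early in both paths. And how evenly do the two forming bonds share the work within each saddle point? The synchronicity at the transition state of the substituted carbon at carbon path, 0.90, is larger than that at the transition state of the substituted carbon at nitrogen path, 0.75.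

Now the products, the two ring isomers we drew at the start: the reaction energy in electronic energy between the separate, relaxed molecules of the two sides at ωB97M-V/def2-TZVP//B3LYP-D3(BJ)/def2-SVP in the gas phase on the substituted carbon at nitrogen path, -65.2 kcal/mol, and that on the substituted carbon at carbon path, -65.2 kcal/mol, are about the same. Last on the board, the same two saddle points once more: the barrier in electronic energy above the separated molecules at B3LYP-D3(BJ)/def2-SVP in the gas phase on the substituted carbon at carbon path, 5.3 kcal/mol, is higher than that on the substituted carbon at nitrogen path, 3.9 kcal/mol.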